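`CC(=O)O[CH2:6][CH2:2][O:3][CH:7]=[O:8]>>CC(=O)O[CH:6]=[CH2:2].[O:3]=[CH:7][OH:8]`

`C[CH2:6][CH2:2][O:3][CH:7]=[O:8]>>C[CH:6]=[CH2:2].[O:3]=[CH:7][OH:8]`

As drawn, from left to right, either reaction is an ester pyrolysis (syn elimination of an acid from a carboxylic or carbonic ester).

Same in both: a formate ester, with the formyl carbon C7 carrying O8 and joined through O3 to the methylene carbon C2, and C2 bonded to C6, which carries H6. The 2-acetoxyethyl member is 2-acetoxyethyl formate, the propyl member propyl formate. Bond changes, told once for both: H6-O8 forms, H6-C6 breaks and C2-O3 breaks. C6-C2 rises to a double bond, O3-C7 rises to a double bond, and C7-O8 drops to a single bond. The one group that changes stands directly on C6, a reacting atom that gives up H6: an acetoxy group, attached through its ester oxygen, in the 2-acetoxyethyl member, and a methyl group in the propyl member. Products: formic acid from both, plus vinyl acetate from the 2-acetoxyethyl member and propene from the propyl member.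

Both members' barriers are counted from the reactant at its lowest located minimum; at 1.0 kcal/mol or less a gap counts as too close to call; the kind of energy and the level stay the same throughout: electronic energy, at B3LYP-D3(BJ)/def2-SVP; each structure is the one optimised in the gas phase, with the solvent model added by a single-point calculation. In the gas phase the calculation gives 52.8 kcal/mol for the 2-acetoxyethyl member and 49.8 kcal/mol for the propyl member, a gap of 3.0 kcal/mol with the propyl member as the lower. In a conductor-like polarizable continuum model of acetonitrile one finds a barrier of 52.3 kcal/mol for the 2-acetoxyethyl member and of 49.2 kcal/mol for the propyl member; the gap is 3.1 kcal/mol, and the lower barrier is the propyl member's. With the change of medium the 2-acetoxyethyl member's barrier moves by -0.5 kcal/mol and the propyl member's by -0.6 kcal/mol: the gap (the propyl member's barrier less the 2-acetoxyethyl member's) goes from -3.0 kcal/mol to -3.1 kcal/mol and so moves by 0.1 kcal/mol. Over 157 counted pairs, made of 169 reactions of this class, barriers move by 0.6 kcal/mol in the median, gaps by 0.6 kcal/mol, each taken without its sign; in eight of ten pairs the gap moves by 1.4 kcal/mol at most; where the gap is called in the gas phase, in 105 pairs, the order holds in the conductor-like model of acetonitrile in 99, turns in none and is too close to call in 6; this pair is among those counted. For a further pair of this class, the gap in the gas phase stands for the gap in the conductor-like model of acetonitrile, give or take 1.4 kcal/mol in eight cases of ten; a single barrier moves no further here than a gap: 0.6 kcal/mol in the median against 0.6 kcal/mol; these numbers are on the change of medium alone, not on how true the continuum model is. This pair's gap moves by 0.1 kcal/mol, within the allowance of 1.4 kcal/mol; the order of the two holds, with the propyl member the lower in the gas phase as in the conductor-like model of acetonitrile.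

How often such an estimate holds was counted on some computed cases of the class; for further cases it may hold less often.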